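The question: for the step `CC[C:1]#[N+:8][O-:6].FC(F)(F)Oc1ccc([C:5]#[N:7])cc1>>CC[c:1]1[n:8][o:6][c:5](-c2ccc(OC(F)(F)F)cc2)[n:7]1`, how far does the barrier differ from one level of theory to another when the structures stay those of one optimisation?

Two bonds have to be made, C1-N7 and O6-C5, and none is drawn as broken. C1 carries the ethyl group and is joined to N8, which bears O6. In the left-hand structure N8 has the positive formal charge and O6 the negative one. C5 carries the benzene ring with its trifluoromethoxy group and is joined to N7. C1-N8 and N7-C5 are both drawn triple on the left. On the right, C1, N8, O6, C5 and N7 stand in one ring of five atoms. The step drawn here, read from left to right, is a 1,3-dipolar cycloaddition of a nitrile oxide to a cyano group. At the saddle point the reacting atoms form a ring of five atoms.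

That saddle point and the minima on both sides were optimised at B3LYP-D3(BJ)/def2-SVP, and every other level here is a single point on those geometries. What does each of the other levels change in the barrier, and by how much? What barrier does each one then give? And what reaction energy stands at each level?

Throughout, energies are given in electronic energy at B3LYP-D3(BJ)/def2-SVP in the gas phase and a barrier is counted from the separated molecules, unless something else is named. The levels are taken one functional at a time, with the two basis sets of the first functional in turn. For the opening single point, from B3LYP-D3(BJ)/def2-SVP to M06-2X/6-31G(d)//B3LYP-D3(BJ)/def2-SVP the barrier, counted from the separated molecules, rises by 3.5 kcal/mol; both barriers are in electronic energy in the gas phase. With the next basis set, from B3LYP-D3(BJ)/def2-SVP to M06-2X/6-311+G(d,p)//B3LYP-D3(BJ)/def2-SVP the barrier, counted from the separated molecules, rises by 4.7 kcal/mol; both barriers are in electronic energy in the gas phase. For the third single point, from B3LYP-D3(BJ)/def2-SVP to PBE0-D3(BJ)/def2-TZVP//B3LYP-D3(BJ)/def2-SVP the barrier, counted from the separated molecules, rises by 2.5 kcal/mol; both barriers are in electronic energy in the gas phase. For the fourth, from B3LYP-D3(BJ)/def2-SVP to ωB97M-V/def2-TZVP//B3LYP-D3(BJ)/def2-SVP the barrier, counted from the separated molecules, rises by 3.3 kcal/mol; both barriers are in electronic energy in the gas phase.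

Now the barriers themselves, in that same order. The shifts all start from a barrier of 8.5 kcal/mol at B3LYP-D3(BJ)/def2-SVP in the gas phase, in electronic energy, above the separated molecules. The opening single point gives a barrier of 12.0 kcal/mol at M06-2X/6-31G(d)//B3LYP-D3(BJ)/def2-SVP in the gas phase, in electronic energy, above the separated molecules. Next comes a barrier of 13.2 kcal/mol at M06-2X/6-311+G(d,p)//B3LYP-D3(BJ)/def2-SVP in the gas phase, in electronic energy, above the separated molecules. The third single point gives a barrier of 11.0 kcal/mol at PBE0-D3(BJ)/def2-TZVP//B3LYP-D3(BJ)/def2-SVP in the gas phase, in electronic energy, above the separated molecules. The fourth gives a barrier of 11.8 kcal/mol at ωB97M-V/def2-TZVP//B3LYP-D3(BJ)/def2-SVP in the gas phase, in electronic energy, above the separated molecules.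

The two ends of the step remain, in the same order of levels. The level of the geometries has a reaction energy of -58.6 kcal/mol at B3LYP-D3(BJ)/def2-SVP in the gas phase, in electronic energy, between the separate, relaxed molecules of the two sides. Then come a reaction energy of -65.0 kcal/mol at M06-2X/6-31G(d)//B3LYP-D3(BJ)/def2-SVP in the gas phase, in electronic energy, between the separate, relaxed molecules of the two sides and a reaction energy of -59.0 kcal/mol at M06-2X/6-311+G(d,p)//B3LYP-D3(BJ)/def2-SVP in the gas phase, in electronic energy, between the separate, relaxed molecules of the two sides. The remaining two single points give a reaction energy of -62.4 kcal/mol at PBE0-D3(BJ)/def2-TZVP//B3LYP-D3(BJ)/def2-SVP in the gas phase, in electronic energy, between the separate, relaxed molecules of the two sides and a reaction energy of -61.9 kcal/mol at ωB97M-V/def2-TZVP//B3LYP-D3(BJ)/def2-SVP in the gas phase, in electronic energy, between the separate, relaxed molecules of the two sides.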